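Trust nothing that has not been checked, and begin at the reactant end of the path, where every bond still stands as drawn. The reaction is `COC(=O)[N-:1]/[N+:3](C)=[N:5]/C.C[Se][CH:9]=[CH2:4]>>COC(=O)[N:1]1[N:3](C)[N:5](C)[C@@H:9]([Se]C)[CH2:4]1`. As drawn, from left to right, this step is a 1,3-dipolar cycloaddition of an azimine to an alkene.

What does the drawing itself commit us to? The azimine is a chain of three nitrogen atoms, N1, N3 and N5. N1 bears the ester group and the formal negative charge. N3 bears a methyl group and the formal positive charge, and a double bond joins it to N5, which bears a methyl group of its own. In the alkene, C9 bears the methylseleno group and a double bond joins it to C4, a methylene end.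

Which bonds must change? Two bonds form: N5-C9 and N1-C4. N5-N3 drops to a single bond, and so does C9-C4. Read the labels with care: N1 pairs with C4 and N5 pairs with C9, so the methylseleno group ends up on the carbon joined to N5, and the ester group stays on the nitrogen joined to the methylene carbon. The ring closes through N1, N3, N5, C9 and C4. The product as drawn holds a five-membered ring of three nitrogen atoms and two carbon atoms, and its C9 is drawn as a stereocentre.

Energies and bond orders lie beyond any drawing. Unless something else is named, an energy here is an electronic energy at B3LYP-D3(BJ)/def2-SVP in the gas phase, and a barrier is counted from the complex of the two partners. Also, the bond orders are of Wiberg's kind, in the IAO basis.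

How far apart do N5 and C9 stand, and N1 and C4? 2% into the stretch of the path in which the bonds change, the electronic energy at B3LYP-D3(BJ)/def2-SVP in the gas phase stands at 8.0 kcal/mol above the complex of the two partners; N5-C9 is 2.83 Å long (bond order 0.05), N1-C4 is 2.57 Å long (0.06). In the calculation, along the path the bonds change in one stage.

Where does the transition state lie? The transition state comes at 51% of the stretch of the path in which the bonds change. How high is it? The calculation gives a barrier in electronic energy above the complex of the two partners at B3LYP-D3(BJ)/def2-SVP in the gas phase that comes to 17.8 kcal/mol. Right beside it stands a barrier in electronic energy above the complex of the two partners at ωB97M-V/def2-TZVP//B3LYP-D3(BJ)/def2-SVP in the gas phase that comes to 22.2 kcal/mol.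

And how far have the bond changes come by then? Judged by how far the bond changes have come, the transition state is early. What do N5-C9 and N1-C4 show at that saddle point? 51% into the stretch of the path in which the bonds change, the electronic energy at B3LYP-D3(BJ)/def2-SVP in the gas phase stands at 17.8 kcal/mol above the complex of the two partners; N5-C9 is 2.25 Å long (bond order 0.35), N1-C4 is 2.00 Å long (0.43). At 51% of that stretch the path is not yet at its end: the energy there lies 47.1 kcal/mol above the minimum at the product end of the path. The step as drawn carries a -29.3 kcal/mol reaction energy in electronic energy between the minima at the two ends of the path at B3LYP-D3(BJ)/def2-SVP in the gas phase. This step's numbers are for its endo transition state.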